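In `O=[c:1]1[o:5][n:4][c:6](-[c:8]2ccc(C3CC3)cc2)[o:3]1>>O=[C:1]=[O:5].c1c[c:8]([N:4]=[C:6]=[O:3])ccc1C1CC1`, the groups at the reacting atoms can be read off the drawing: C6 bears a benzene ring through its carbon C8, that ring carries a cyclopropyl group at the position para to C8, and C1 bears an unlabelled carbonyl oxygen. As drawn, from left to right, this step is a loss of carbon dioxide from a dioxazolone to an isocyanate (the Lossen type).

The reactant `O=[c:1]1[o:5][n:4][c:6](-[c:8]2ccc(C3CC3)cc2)[o:3]1` holds a ring of five atoms, read in the order C1, O5, N4, C6, O3 and closing back onto C1. C1 carries three oxygens: the carbonyl oxygen, O5 and O3. N4 stands between O5 and C6 and bears no substituent as drawn. C6 stands between N4 and O3, and C8 is its one partner outside the ring.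

Across the step, three bonds break: N4-O5, C1-O3 and C8-C6. One bond forms: C8-N4. The aryl carbon C8 is therefore bound to C6 on the left of the arrow and to N4 on the right. The breaks at N4-O5 and C1-O3 take the five-membered ring apart, while the benzene ring and the cyclopropyl group stand unchanged on both sides. O5-C1 rises to a double bond, and C6-O3 rises to a double bond. One product is carbon dioxide, `O=[C:1]=[O:5]`, made up of C1, O5 and the carbonyl oxygen. The other is `[O:3]=[C:6]=[N:4][c:8]1ccc(C2CC2)cc1`, where the new isocyanate group stands on the benzene ring: N4 bears the aryl group, and C6 bears N4 and O3 alone.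

Counted from the reactant at its lowest located minimum: electronic energies, gas phase, geometries from B3LYP-D3(BJ)/def2-SVP throughout. From B3LYP/def2-SVP to B3LYP-D3(BJ)/def2-SVP this step's barrier goes from 42.2 kcal/mol to 41.9 kcal/mol: by -0.3 kcal/mol. Among the 213 steps of its class computed alike the median move is -0.3 kcal/mol; between -0.6 kcal/mol and -0.2 kcal/mol lie eight of ten: this step lies inside that span. A small median move, -0.3 kcal/mol: what counts on a next step of this class computed alike is the allowance, 0.3 kcal/mol around the barrier at B3LYP/def2-SVP with the median added: it held in eight of ten or more of these steps. On this step itself 42.2 kcal/mol with the median added gives 41.9 kcal/mol, 0.0 kcal/mol from the 41.9 kcal/mol at B3LYP-D3(BJ)/def2-SVP: within that allowance; with nothing added the two barriers lie 0.3 kcal/mol apart; this step is itself among the 213 steps counted.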